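What can be said before any number is known? On seeing `C=[C:7]([CH:3]=O)[C:5](=O)[NH:6]N` break into `C=C=C=O` and `NNC=O`, the forecaster thought of a formyl group passing from carbon to nitrogen in one motion. The forecaster reasoned that two sigma bonds are given up and one is made, and that the exchange should cost a good deal of energy. From this the forecaster concluded that the barrier would be high and that the transition state would be late. The forecaster argued that the lone pair on the nitrogen could soften the climb, and that the attack on the formyl carbon should look like an addition to a carbonyl group. In the forecaster's view the loss of the carbon-carbon bond was the hardest part, so that this bond should be the longer of the two breaking bonds at the saddle point. The forecaster assumed that the amide-like bond would keep some support until late and should stay somewhat shorter.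

What do the drawn structures themselves fix? C7 carries the formyl carbon C3 and the carbonyl carbon C5, and C5 carries N6, whose other neighbour is the amino nitrogen. N6-C3 forms. C7-C3 breaks. N6-C5 breaks. The reacting atoms C7, C3, N6 and C5 close a ring of four atoms at the transition state.

The question to settle next is where each breaking bond starts and where it stands at the saddle point. For the carbon-carbon bond the calculation gives C7-C3 at 1.48 Å at the reactant end of the path. At the top of the path it gives C7-C3 at 2.17 Å at the transition state. On this length: the forecast of 2.10 Å for C7-C3 is 0.07 Å shorter than the calculated value and counts as a hit.

How about the amide-like bond? The calculation begins with N6-C5 at 1.36 Å at the reactant end of the path. At the saddle point it finds N6-C5 at 1.63 Å at the transition state. On this length: the forecast of 1.95 Å for N6-C5 is 0.32 Å longer than the calculated value.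

The new bond has to be placed as well. The calculation gives N6-C3 at 1.56 Å, and it ends with N6-C3 at 1.36 Å at the product end of the path.

Lengths alone do not say how much bonding remains, and a second measure is needed. A word on definitions: charges are IAO charges and bond orders are Wiberg bond orders in the IAO basis, at B3LYP-D3(BJ)/def2-SVP. By this measure, the bond order of C7-C3 at the transition state, 0.33, is smaller than that of N6-C5, 0.67. The calculation adds that at the transition state, N6-C5 is less advanced than C7-C3. Bond by bond, C7-C3 has made 69% of its change in bond order at the transition state, and N6-C5 has made 46% of its change in bond order. For the forming bond, N6-C3 has made 62% of its change in bond order. For the fourth side of the ring the calculation gives C5-C7 with a bond order of 1.30.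

Does the charge move while this happens? On the carbon that is left behind the calculation finds -0.10 e on C7 at the reactant end of the path and -0.22 e on C7 at the transition state. On the nitrogen it finds -0.23 e on N6 at the reactant end of the path and -0.11 e on N6 at the transition state.

How is the motion spread over the path? According to the calculation, the path has a single stage, and along the path N6-C3 and C7-C3 change together.

Where on the way from reactant to products does the saddle point stand? Over the ring, the three forming and breaking bonds have made 59% of their change in bond order on average at the transition state. On the position: the blind forecast that the transition state would be late does not hold: the saddle point is central.

What remains is the height, and a height needs a convention: what follows is electronic energy at ωB97M-V/def2-TZVP on geometries from B3LYP-D3(BJ)/def2-SVP in the gas phase wherever nothing else is named, with each barrier counted from the minimum at the reactant end of the path. Between the ends of the path the calculation gives a reaction energy in electronic energy between the minima at the two ends of the path at ωB97M-V/def2-TZVP//B3LYP-D3(BJ)/def2-SVP in the gas phase that comes to 38.0 kcal/mol. For the climb it gives a barrier in electronic energy above the minimum at the reactant end of the path at ωB97M-V/def2-TZVP//B3LYP-D3(BJ)/def2-SVP in the gas phase that comes to 65.9 kcal/mol. On the barrier: the blind forecast of 48.0 kcal/mol for the barrier in electronic energy above the minimum at the reactant end of the path at ωB97M-V/def2-TZVP//B3LYP-D3(BJ)/def2-SVP in the gas phase lies 17.9 kcal/mol under the calculated value.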